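The ring of atoms in which the bonds change is read from the labels of the reaction `[CH2:2]=[N+:4]=[N-:5].N#Cc1cccc([C:6]#[CH:3])c1>>N#Cc1cccc([C:6]2=[CH:3][N:5]=[N:4][CH2:2]2)c1`. As drawn, from left to right, this step is a 1,3-dipolar cycloaddition of a diazo compound to an alkyne. The diazo compound is diazomethane, `[CH2:2]=[N+:4]=[N-:5]`, a chain of three heavy atoms: the methylene carbon C2, the inner nitrogen N4 and the terminal nitrogen N5. As drawn, N4 carries a formal positive charge and N5 a formal negative charge. C2 bears two hydrogens and no other group, and neither nitrogen bears a substituent. The alkyne is `[CH:3]#[C:6]c1cccc(C#N)c1`, a benzonitrile with an ethynyl group on its benzene ring. Of the two alkyne carbons, C6 is bonded to the benzene ring and C3, at the end of the chain, bears a hydrogen. The cyano group stands meta to the alkyne on that ring, with one ring carbon between the two carbons that bear these groups.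

Two new bonds form in the same step. C2-C6 joins the methylene carbon to the alkyne carbon that bears the aryl group, and N5-C3 joins the terminal nitrogen to the alkyne carbon that bears the hydrogen. At the saddle point, the reacting atoms C2, N4, N5, C3 and C6 form a ring of five atoms. Within that ring, C2-N4 drops to a single bond. C6-C3 is drawn as a triple bond in the alkyne and as a double bond in the product. Between N4 and N5 a double bond is drawn on both sides of the reaction. Every pair of atoms joined in the reactants stays joined in the product, so no bond is lost outright.

The product is `N#Cc1cccc([C:6]2=[CH:3][N:5]=[N:4][CH2:2]2)c1`. Its new ring runs from the methylene carbon C2 through N4, N5 and C3 to C6 and back to C2. C2 keeps its two hydrogens and now stands between N4 and C6. C3 keeps its hydrogen and is bonded to N5. C6 keeps the aryl group, and the cyano group and the benzene ring are drawn unchanged.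

At B3LYP-D3(BJ)/def2-SVP in the gas phase: electronic energies, counted from the complex of the two partners; a bond's progress is the share made of its change in Wiberg bond order between the path's two ends. 18.0 kcal/mol is the barrier, -50.7 kcal/mol the reaction energy. The saddle point in numbers: C2-C6 2.26 Å (bond order 0.30) and N5-C3 2.28 Å (bond order 0.28). At the saddle point the two forming bonds have come 27% of their way on the mean; its class, 252 steps computed alike, has a median of 26%, with eight of ten from 23% to 30%: this step lies inside that span. Of these steps the half with a reaction energy of -44.3 kcal/mol or under has its saddle points at a median of 25%, the other half at 28%: in this class the bonds have come less far at the saddle points of the more downhill steps; this step is of the more downhill half. Three classes computed alike, in the order of their median reaction energies, each with that median and with the median of how far the bonds have come at its saddle points: this step's own class, 252 steps: -44.3 kcal/mol, 26%; 68 steps of the kind a 1,3-dipolar cycloaddition of a diazo compound to a carbonyl group: -10.5 kcal/mol, 42%; 509 steps of the kind a Cope rearrangement: -2.0 kcal/mol, 49%. On a next step of this step's class allow for 4 points to either side of the class's median: eight of ten or more of its steps lie within that; less far the more downhill that next step is.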